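Take the drawing as it stands: `CCc1ccc([C:9]2=[CH:4][C:6](=[O:1])[C:2](=[O:10])[N:7]2C)cc1>>CCc1ccc(/[C:9]([CH:4]=[C:6]=[O:1])=[N:7]\C)cc1.[C-:2]#[O+:10]`. The reactant is a five-membered ring with two carbonyl groups side by side. C2 carries O10 and sits between N7 and C6, and C6 carries O1. N7 bears a methyl group and is also bonded to C9. C9 carries an aryl ring with an ethyl group on it, and C9 is double bonded to C4, which holds one hydrogen. Both N7-C2 and C2-C6 break, so C2 leaves with O10 as carbon monoxide. In what stays behind, N7-C9 rises to a double bond, C6-C4 rises to a double bond and C4-C9 drops to a single bond; in the carbon monoxide, C2-O10 rises to a triple bond. The step drawn here, read from left to right, is a loss of carbon monoxide from a pyrrole-2,3-dione to an imidoylketene.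

From these structures one would expect the two breaking bonds to behave differently. The forecaster reasoned that C2-C6 should be weak because it joins two carbonyl carbons. It thought N7-C2 would resist stretching because the nitrogen lone pair should reinforce that amide bond. The forecaster expected C2-C6 to change earlier along the path, with N7-C2 lagging. It expected both to go in one continuous stage, with no intermediate as a minimum. The forecaster reasoned that both ring bonds would have to be largely broken before conjugation in the open chain could compensate, so the transition state should be central. The forecaster reasoned that carbon monoxide loss from such a ring would need considerable heating, and it guessed a figure for the barrier from that.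

Now the calculation. Unless something else is named, an energy here is an electronic energy at B3LYP-D3(BJ)/def2-SVP in the gas phase, and a barrier is counted from the minimum at the reactant end of the path. The bond orders are of Wiberg's kind, in the IAO basis.

Do N7-C2 and C2-C6 change together or one after the other? N7-C2 is half changed at 39% of the stretch of the path in which the bonds change, and C2-C6 is half changed at 40% of that stretch. The blind forecast that C2-C6 would change before N7-C2 along the path stays open: the calculation does not settle it.

Where does the transition state lie? The transition state comes at 57% of the stretch of the path in which the bonds change. The two bonds at C2 are the ones to read at that point. 57% into the stretch of the path in which the bonds change, the electronic energy at B3LYP-D3(BJ)/def2-SVP in the gas phase stands at 45.7 kcal/mol above the minimum at the reactant end of the path; N7-C2 is 2.08 Å long (bond order 0.33), C2-C6 is 2.31 Å long (0.22). The blind forecast that the transition state would be central does not hold: the two breaking bonds have made 73% of their change in bond order at the transition state, on average: by that measure (under 40% early, over 60% late) it is late; where it lies on the way, in per cent of the stretch, is another measure.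

For the height of the climb, the calculation gives a 43.7 kcal/mol barrier in electronic energy above the minimum at the reactant end of the path at ωB97M-V/def2-TZVP//B3LYP-D3(BJ)/def2-SVP in the gas phase. On the path itself, the climb comes to a 45.7 kcal/mol barrier in electronic energy above the minimum at the reactant end of the path at B3LYP-D3(BJ)/def2-SVP in the gas phase. The blind forecast of 35.0 kcal/mol for the barrier in electronic energy above the minimum at the reactant end of the path at B3LYP-D3(BJ)/def2-SVP in the gas phase came out 10.7 kcal/mol too low. As for the shape of the profile, the blind forecast that the path would run in one stage holds: the path runs in one stage.

Then stay with N7-C2 and C2-C6 once more. 100% into the stretch of the path in which the bonds change, the electronic energy at B3LYP-D3(BJ)/def2-SVP in the gas phase stands at 41.8 kcal/mol above the minimum at the reactant end of the path; N7-C2 is 2.50 Å long (bond order 0.12), C2-C6 is 2.86 Å long (0.03). The point at 100% of that stretch is not the path's end: its energy stands 3.2 kcal/mol above the minimum at the product end of the path. The calculation finds a reaction energy of 38.6 kcal/mol in electronic energy between the minima at the two ends of the path at B3LYP-D3(BJ)/def2-SVP in the gas phase. B3LYP-D3(BJ)/def2-SVP puts this step's reaction energy too high: on the same geometries ωB97M-V/def2-TZVP gives +29.5 kcal/mol.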